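The question: which bonds change in `O[C:2](O)=[O:8].C=[C:5](C)[O:3]C>>C=[C:5](C)[O:8][C:2](O)(O)[O:3]C`, what barrier does this step carry in two kinds of calculation, and where does it stand among its class? A class here gathers steps in which the same bonds change; in this step two carbon-oxygen bonds form, a carbon-oxygen bond breaks and a carbon-oxygen double bond becomes a single bond; its fellow members are steps that start from two molecules, from a public data set, recomputed here. The class takes in which changing bonds share an atom and leaves out all else in a structure; in size the members go up to 10 non-hydrogen atoms.

C5-O8 and O3-C2 have to be made, C5-O3 has to be broken, and C2-O8 drops to a single bond. One molecule is carbonic acid: C2 is its central carbon, doubly bonded to O8 and carrying two hydroxyl groups. The other is an enol ether: C5 carries a methylene end through a double bond, a methyl group and O3, and O3 carries a methyl group of its own. Both molecules are neutral and open-chain as drawn, and so is the product. At the saddle point the reacting atoms C2, O3, C5 and O8 form a ring of four atoms. New in the product are the C5-O8 and O3-C2 bonds: C2 now bears four oxygens through single bonds, namely O3, O8 and the two hydroxyl groups, O8 links C2 to C5, and C5 bears O8 where it bore O3.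

Geometries from B3LYP-D3(BJ)/def2-SVP; on them electronic energies in the gas phase, barriers from the separated molecules. Between M06-2X/def2-TZVP and ωB97M-V/def2-TZVP this step's barrier moves by -2.2 kcal/mol: from 72.0 kcal/mol to 69.8 kcal/mol. In its class, 102 steps computed alike, the same change comes to -2.1 kcal/mol in the median and to between -3.4 kcal/mol and -1.1 kcal/mol in eight of ten: this step lies inside that span. For a next step computed alike expect the barrier at ωB97M-V/def2-TZVP within 1.3 kcal/mol of its barrier at M06-2X/def2-TZVP plus the class's median: the sum lay that near in eight of ten or more of the steps counted. If nothing is added, this step's barrier at M06-2X/def2-TZVP is 2.2 kcal/mol off the one at ωB97M-V/def2-TZVP; with the median added the sum reads 69.9 kcal/mol and misses by 0.1 kcal/mol: within the allowance. This step belongs to the 102 steps counted.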